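`CC[N:4]([CH2:7][NH:8]N)[CH2:2]C`

Three carbon groups sit on N4 in the reaction as drawn, two ethyl groups and the methylene carbon C7, which links N4 to N8: `CC[N:4]([CH2:7][NH:8]N)[CH2:2]C>>CC[N:4]=[CH2:7].C[CH2:2][NH:8]N`. In this step, as in every member of its class, a carbon-nitrogen bond forms, two carbon-nitrogen bonds break and a carbon-nitrogen single bond becomes a double bond; the members are steps that start from one molecule, all from a public data set and recomputed here. For the class it counts which bonds change and which of them share an atom, nothing else in the molecule; no member has more than 10 non-hydrogen atoms.

What stands at each reacting atom? The reactant `CC[N:4]([CH2:2]C)[CH2:7][NH:8]N` is a tertiary amine whose third arm is a hydrazinylmethyl group. N4 bears no hydrogen. C2 is the methylene carbon of one ethyl group, with a methyl group as its other carbon neighbour. C7 stands between two nitrogens, N4 and N8. N8 bears one hydrogen and a terminal amino group.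

Which bonds change among these four atoms? C2-N4 breaks and N8-C2 forms, which passes the ethyl group from N4 to N8. N8-C7 breaks in the same step, and C7-N4 rises to a double bond. At the saddle point the reacting atoms C2, N4, C7 and N8 form a ring of four atoms.

What is new in the products? The imine `[CH2:7]=[N:4]CC` has its double bond between N4 and the methylene carbon C7, and N4 now bears one ethyl group. In the ethylhydrazine `C[CH2:2][NH:8]N`, N8 now bears the ethyl group through C2.

The geometries come from B3LYP-D3(BJ)/def2-SVP; the barriers, electronic energies in the gas phase, count from the minimum at the reactant end of the path.

This step's barrier is 79.0 kcal/mol at B3LYP-D3(BJ)/def2-SVP and 85.0 kcal/mol at ωB97M-V/def2-TZVP: it moves by +6.0 kcal/mol. That move has a median of +0.1 kcal/mol in its class (162 steps computed alike) and runs from -2.4 kcal/mol to +4.5 kcal/mol in eight of ten: this step lies over the upper end of that span. A small median move, +0.1 kcal/mol: the allowance is what to mind; for a next step computed alike expect the barrier at ωB97M-V/def2-TZVP within 4.4 kcal/mol of its barrier at B3LYP-D3(BJ)/def2-SVP plus the class's median: it held in eight of ten or more of these steps. With nothing added this step's barriers at B3LYP-D3(BJ)/def2-SVP and at ωB97M-V/def2-TZVP lie 6.0 kcal/mol apart; the class's median added gives a sum of 79.1 kcal/mol, 5.9 kcal/mol away: outside the allowance. This step is itself among the 162 steps counted.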